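The question: how high is the barrier of the step `C[C:3]1=[CH:9][CH2:11][C:1](c2ccc(F)cc2)=[CH:6][CH2:5]1>>C[c:3]1[cH:9][cH:11][c:1](-c2ccc(F)cc2)[cH:6][cH:5]1.[H][H]`, and what does its transition state look like?

On seeing the structures, the forecaster thought that C5 and C11 would hand over H5 and H11 together through a cyclic transition state. Read from the drawing, the ring has six carbons. C11 and C5 are its two saturated carbons, linked through C1 and C6 on one side and through C9 and C3 on the other. H11 sits on C11 and H5 on C5. C3 carries the methyl group, and C1 carries the para-fluorophenyl group. The drawn double bonds of the reactant are C9-C3 and C6-C1. In this step H11-H5 forms, and H11-C11 and C5-H5 break.

The step drawn here, read from left to right, is a loss of dihydrogen from a cyclohexa-1,4-diene to an arene.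

The forecaster pictured the two hydrogens moving toward each other across the ring as both carbon-hydrogen bonds stretched. It reasoned that the two carbon-hydrogen bonds would have to be largely broken before the new bond and the product ring could pay anything back. The forecaster argued that this cost would make up the intrinsic part of the barrier. The forecaster judged the methyl group and the para-fluorophenyl group to be spectators in the bonding. It reasoned that the aryl group would conjugate somewhat better with the product ring than with the diene, and that this would take a little off the barrier. The methyl group should add only a tiny donating effect. The forecaster concluded that the barrier would lie slightly below that of the parent diene.

For the geometry, the forecaster expected both carbon-hydrogen bonds to be stretched substantially but short of complete rupture. It expected the distance between the two hydrogens to contract while staying above the length in free hydrogen. The forecaster concluded that breaking and forming would be equally advanced, and that the transition state would be central.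

Now the calculation, beginning with the geometry. The optimised reactant has an H11-C11 distance of 1.11 Å at the reactant end of the path and a C5-H5 distance of 1.11 Å. The finished dihydrogen shows an H11-H5 distance of 0.76 Å at the product end of the path. The saddle point between these ends is a true one, with a single imaginary frequency of 1445i cm-1. Between the two departing hydrogens, the optimised structure has an H11-H5 distance of 1.03 Å at the transition state. The forecast of 1.05 Å for H11-H5 came out 0.02 Å too long, which counts as a hit. On the carbon side, the same structure has an H11-C11 distance of 1.50 Å. The forecast of 1.45 Å for H11-C11 came out 0.05 Å too short, which counts as a hit. For the second carbon, H11-C11 at the transition state, 1.50 Å, and C5-H5, 1.51 Å, are about the same.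

The motion across the saddle point comes next. Of the stretching of the three forming and breaking bonds in the imaginary mode, H11-H5 makes up 48%. Of the stretching of the three forming and breaking bonds in the imaginary mode, H11-C11 makes up 26%.

The electrons are the next thing to ask about. Charges are IAO charges and bond orders are Wiberg bond orders in the IAO basis, at B3LYP-D3(BJ)/def2-SVP. The saddle point carries H11-H5 with a bond order of 0.43 at the transition state, H11-C11 with a bond order of 0.46 and C5-H5 with a bond order of 0.46. Around the ring, the bonds to the saturated carbons stand at C11-C9 with a bond order of 1.19 and C11-C1 with a bond order of 1.16. On the opposite edge of those carbons come C3-C5 with a bond order of 1.16 and C5-C6 with a bond order of 1.21. The two drawn double bonds show C9-C3 with a bond order of 1.67 and C6-C1 with a bond order of 1.62.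

The charges on the moving atoms go from 0.13 e on H11 at the reactant end of the path to 0.03 e on H11 at the transition state. The partner hydrogen goes from 0.13 e on H5 at the reactant end of the path to 0.03 e on H5 at the transition state. Its carbon goes from -0.24 e on C5 at the reactant end of the path to -0.16 e on C5 at the transition state. The remaining saturated carbon goes from -0.24 e on C11 at the reactant end of the path to -0.15 e on C11 at the transition state.

How far have the bonds come? H11-H5 has covered 43% of the way to its product bond order. H11-C11 has covered 50% of the way to its product bond order, and C5-H5 has covered 51% of the way to its product bond order. C5-H5 and H11-C11 are about equally far along at the transition state. The three forming and breaking bonds have made 48% of their change in bond order on average at the transition state. The blind forecast that the transition state would be central holds: the transition state is central.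

That leaves the height of the path. Unless something else is named, an energy here is an electronic energy at ωB97M-V/def2-TZVP on geometries from B3LYP-D3(BJ)/def2-SVP in the gas phase, and a barrier is counted from the minimum at the reactant end of the path. For the balance of the step, the calculation returns a reaction energy of 0.6 kcal/mol in electronic energy between the minima at the two ends of the path at ωB97M-V/def2-TZVP//B3LYP-D3(BJ)/def2-SVP in the gas phase. The climb to the saddle point comes out as a barrier in electronic energy above the minimum at the reactant end of the path at ωB97M-V/def2-TZVP//B3LYP-D3(BJ)/def2-SVP in the gas phase that comes to 50.1 kcal/mol. The blind forecast of 42.0 kcal/mol for the barrier in electronic energy above the minimum at the reactant end of the path at ωB97M-V/def2-TZVP//B3LYP-D3(BJ)/def2-SVP in the gas phase came out 8.1 kcal/mol too low.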